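The fluoro member is drawn as `F[C:2](=[CH2:8])[CH:3]=[O:5].CCO[CH:1]=[CH2:6]>>CCO[C@H:1]1[O:5][CH:3]=[C:2](F)[CH2:8][CH2:6]1`, and the chloro member as `Cl[C:2](=[CH2:8])[CH:3]=[O:5].CCO[CH:1]=[CH2:6]>>CCO[C@@H:1]1[O:5][CH:3]=[C:2](Cl)[CH2:8][CH2:6]1`. The two reactions shown share their class: either one, taken from left to right as drawn, is a hetero-Diels-Alder reaction of a heterodiene with an alkene.

Common to the fluoro member and the chloro member are the alkene `[CH2:6]=[CH:1]OCC`, with its ethoxy group on C1, and the four heterodiene atoms C8, C2, C3 and O5. On the left-hand side of each reaction stand two separate molecules: the alkene and an aldehyde, with C3 as the aldehyde carbon and C8 as a methylene end. On the right-hand side stands one molecule, holding a ring of six atoms: O5, C3, C2, C8, C6 and C1. The right-hand side has two bonds that the left-hand side lacks, C8-C6 and O5-C1. C8-C2, C3-O5 and C6-C1 each drop to a single bond, and C2-C3 rises to a double bond. The one changed group is the halogen: a fluorine atom in the fluoro member, a chlorine atom in the chloro member. On both sides it sits on C2, itself an atom whose bonds change. C2 stands next to C8, which carries a new bond, and two bonds away from O5, which carries the other.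

Both reaction energies are defined alike: the difference between the separate, relaxed molecules of the two sides, with the left-hand side subtracted; a difference of 1.0 kcal/mol or less is too close to call; above that, the lower reaction energy is the more negative or less positive one; the reaction energies compared are electronic ones, from the single level B3LYP-D3(BJ)/def2-SVP; structures are not part of the comparison: reactants and products are the gas-phase ones in both media. The fluoro member's reaction energy in the gas phase amounts to -33.5 kcal/mol, the chloro member's to -36.4 kcal/mol; the difference comes to 2.9 kcal/mol, and the lower value belongs to the chloro member. For the reaction energy in a conductor-like polarizable continuum model of acetonitrile the calculation returns -31.6 kcal/mol for the fluoro member and -34.4 kcal/mol for the chloro member; the chloro member's reaction energy is the lower of the two, by 2.8 kcal/mol. Run the chloro member's reaction forwards and the fluoro member's backwards, on paper: the energy of that exchange is the chloro member's reaction energy less the fluoro member's. The fluoro member's reaction energy shifts by +1.9 kcal/mol between the gas phase and the conductor-like model of acetonitrile; the chloro member's shifts by +2.0 kcal/mol; the difference reads -2.9 kcal/mol in the gas phase and -2.8 kcal/mol in the conductor-like model of acetonitrile and so changes by 0.1 kcal/mol. From 141 reactions of this class 112 pairs were formed and counted: this change of medium shifts a reaction energy by 2.4 kcal/mol and the difference within a pair by 0.6 kcal/mol, median sizes; in eight pairs out of ten the difference changes by at most 1.3 kcal/mol; ranking is possible in the gas phase for 76 pairs: in the conductor-like model of acetonitrile the ranking comes out the same in 73, opposite in none, too close to call in 3; this pair was itself counted. For a pair of the class that was not counted, the difference in the gas phase is kept as the estimate in the conductor-like model of acetonitrile, with 1.3 kcal/mol either way covering eight cases out of ten; the lower member stays the lower in 73 of 76 pairs that can be ranked; for a single reaction energy the median shift is 2.4 kcal/mol, two times the difference's 0.6 kcal/mol or more; what is measured is the change of medium, not the error of the continuum model. This pair: a change of 0.1 kcal/mol in the difference, within the 1.3 kcal/mol that covers eight pairs in ten; and the chloro member keeps the lower reaction energy from the gas phase to the conductor-like model of acetonitrile.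

How often such an estimate holds was counted on some computed cases of the class; for further cases it may hold less often.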